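Let us start with what the forecaster could see: the structures, the bonds that change, the level, the medium and the question. It could see nothing of the calculation's numbers. So we write the step on the board as it saw it: `[CH:9]#[N+:4][CH2-:6].Clc1ccc(C[C:7]#[CH:1])cc1>>Clc1ccc(C[C:7]2=[CH:1][CH2:6][N:4]=[CH:9]2)cc1`.

As drawn, from left to right, this step is a 1,3-dipolar cycloaddition of a nitrile ylide to an alkyne. Partner A is `[CH:9]#[N+:4][CH2-:6]`, which bears N4, C6 and C9, and partner B is `[CH:1]#[C:7]Cc1ccc(Cl)cc1`, which bears C1 and C7.

We read the drawing first. C6 is the methylene end of partner A and carries the formal negative charge, N4 carries the formal positive charge, and C9 is triple-bonded to N4. C1 is the terminal carbon of the alkyne, and C7, the internal one, bears a methylene group leading to the chlorinated benzene ring. Two bonds form, C9-C7 and C6-C1. The product as drawn holds a five-membered ring.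

Now we follow the forecaster's thinking. The forecaster pictured electrons passing from partner A to the alkyne. It reasoned, probably mistakenly, that the highest occupied orbital of partner A would have its largest coefficient on C6; in a simple nitrile ylide that coefficient usually lies on the nitrile carbon, here C9. The forecaster expected C6 to reach the terminal carbon C1 well ahead of the other contact. On the same probably mistaken premise, C9 was thought to be the less nucleophilic end of the dipole, and it was expected to lag on its way to the more substituted carbon C7. The transition state should therefore show C6-C1 as the shorter forming bond and C9-C7 as the longer one. The forecaster judged the ylide to be a very reactive, high-energy dipole. Both forming bonds should then still be long at the saddle point, and the transition state should come early. The forecaster inferred its estimate of the free-energy barrier from that same reactivity.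

Now we turn to the calculation, and we begin with the height of the climb. Energies are given in free energy (low modes after Grimme, 1 M) at ωB97M-V/def2-TZVP//B3LYP-D3(BJ)/def2-SVP in the gas phase and a barrier is counted from the complex of the two partners, unless something else is named. One set of structures, the saddle point and the minima on both sides as optimised at B3LYP-D3(BJ)/def2-SVP, gives a barrier in free energy (low modes after Grimme, 1 M) above the complex of the two partners in the gas phase of 13.8 kcal/mol at B3LYP-D3(BJ)/def2-SVP, 13.7 kcal/mol at M06-2X/6-31G(d), 12.2 kcal/mol at PBE0-D3(BJ)/def2-SVP, 16.0 kcal/mol at ωB97X-D/6-311+G(d,p) and 14.7 kcal/mol at ωB97M-V/def2-TZVP. The blind forecast of 14.0 kcal/mol for the barrier in free energy (low modes after Grimme, 1 M) above the complex of the two partners at ωB97M-V/def2-TZVP//B3LYP-D3(BJ)/def2-SVP in the gas phase lies 0.7 kcal/mol under the calculated value and counts as a hit.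

What does the saddle point look like? The optimised structure has C9-C7 measuring 2.43 Å at the transition state. The forecast of 2.70 Å for C9-C7 is 0.27 Å longer than the calculated value. At the other new bond we read C6-C1 measuring 2.46 Å. The forecast of 2.25 Å for C6-C1 is 0.21 Å shorter than the calculated value. For comparison, the finished ring has C9-C7 measuring 1.48 Å at the product end of the path and C6-C1 measuring 1.50 Å. For the step as a whole, we write down a -82.5 kcal/mol reaction energy in free energy (low modes after Grimme, 1 M) between the minima at the two ends of the path at ωB97M-V/def2-TZVP//B3LYP-D3(BJ)/def2-SVP in the gas phase.

What do the two partners pay and receive on the way up? On the orbitals, the gap from the HOMO of partner A to the LUMO of partner B at B3LYP-D3(BJ)/def2-SVP, 5.1 eV, is smaller than the gap from the HOMO of partner B to the LUMO of partner A at B3LYP-D3(BJ)/def2-SVP, 6.2 eV. Each partner has a price to pay for reaching the saddle-point geometry, and the electronic distortion energy of partner A at B3LYP-D3(BJ)/def2-SVP in the gas phase, 10.4 kcal/mol, is larger than that of partner B, 7.0 kcal/mol. Against that price we set an electronic interaction energy of -11.8 kcal/mol between the two distorted partners at the transition state at B3LYP-D3(BJ)/def2-SVP in the gas phase. Charges are IAO charges and bond orders are Wiberg bond orders in the IAO basis, at B3LYP-D3(BJ)/def2-SVP. As for the electrons, partner A has given up 0.09 e of charge at the transition state, and partner B has taken up 0.09 e of charge at the transition state.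

That leaves the question of how far along the path the saddle point stands. Here the two new contacts carry a bond order of 0.21 for C9-C7 at the transition state and a bond order of 0.22 for C6-C1. Beside them on the board we put a bond order of 2.64 for C7-C1 and a bond order of 1.48 for N4-C6. The path runs in one stage, and along the path C6-C1 and C9-C7 change together. C9-C7 has made 19% of its change in bond order at the transition state, and C6-C1 has made 21% of its change in bond order. The guess that C6-C1 would be well ahead and shorter does not hold: the bonds are closer in both progress and length than forecast. On average the two forming bonds stand at 20% of their change in bond order. The blind forecast that the transition state would be early holds: the saddle point is early.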